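Note to self on this one. Begin with what the forecaster had in front of it: the structures, the bonds that change, the level of theory, the medium and the question asked. It had no number of the calculation at all: no energy, no distance, no bond order.

Here is the step as drawn: `C=C/[CH:8]=[C:6](C(=O)NC)\[CH:4]=[CH:2]/[CH3:3]>>C=C[CH2:8]/[C:6](C(=O)NC)=[CH:4]\[CH:2]=[CH2:3]`

As drawn, from left to right, this step is a [1,5]-sigmatropic hydrogen shift.

Reading the labels, the chain runs C3, C2, C4, C6, C8. C3 is the methyl end and carries H3. C6 carries the secondary amide group, and C8 carries a vinyl group. H3-C3 breaks and H3-C8 forms. C3-C2 rises to a double bond, C2-C4 drops to a single bond, C4-C6 rises to a double bond, and C6-C8 drops to a single bond. In the drawing the hydrogen goes from one end of the five-carbon chain to the other, and C8 ends up saturated.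

The forecaster reasoned that H3 would travel in one motion while the double bonds walk one position along the chain. The forecaster pictured H3 roughly midway between C3 and C8 at the transition state. The forecaster judged that the amide carbonyl would do hardly anything to the barrier of this hydrogen transfer, and that alkyl and vinyl substitution at the chain ends would change it only modestly. It concluded that the barrier should lie in the range for an unstrained shift in an open-chain diene.

For the position of the transition state, the forecaster reasoned that the amide would be conjugated with a triene in the reactant and with only a diene in the product. It thought that saturating C8 would cut the vinyl group off from the rest of the pi system. That should shift the saddle point slightly toward the product, with H3-C8 marginally shorter than H3-C3. Any such asymmetry should be small, and the forecaster concluded that the position would be central.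

Now the calculation, one item at a time, starting with the energy. The setting, unless another is named: electronic energy, ωB97M-V/def2-TZVP//B3LYP-D3(BJ)/def2-SVP, the gas phase, with a barrier measured from the reactant at its lowest located minimum. The calculation gives a 43.0 kcal/mol barrier above the reactant at its lowest located minimum, in electronic energy at ωB97M-V/def2-TZVP//B3LYP-D3(BJ)/def2-SVP in the gas phase. The blind forecast of 35.0 kcal/mol for the barrier in electronic energy above the reactant at its lowest located minimum at ωB97M-V/def2-TZVP//B3LYP-D3(BJ)/def2-SVP in the gas phase was 8.0 kcal/mol too low.

Next, the geometry at the top of the climb, beginning with the bond that breaks. The optimised structures have H3-C3 measuring 1.10 Å at the reactant end of the path, then H3-C3 measuring 1.42 Å at the transition state. The forecast of 1.43 Å for H3-C3 was 0.01 Å too long, which counts as a hit.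

The bond that forms comes next. The computed path has H3-C8 measuring 1.10 Å at the product end of the path and H3-C8 measuring 1.46 Å at the transition state. On that distance, the forecast of 1.40 Å for H3-C8 was 0.06 Å too short, which counts as a hit.

Two terms for what comes next: by bond order is meant the Wiberg bond order in the IAO basis, by charge the IAO charge, at B3LYP-D3(BJ)/def2-SVP. The two bonds to the moving hydrogen show H3-C8 with a bond order of 0.43 at the transition state and H3-C3 with a bond order of 0.47. Along the chain, the calculation has C3-C2 with a bond order of 1.41 and C4-C6 with a bond order of 1.47. The other pair of chain bonds appears as C2-C4 with a bond order of 1.40 and C6-C8 with a bond order of 1.26.

Charges now, each atom at both points. The moving hydrogen has H3 with a charge of 0.14 e at the reactant end of the path and H3 with a charge of 0.14 e at the transition state. On the carbon it leaves, the structures carry C3 with a charge of -0.39 e at the reactant end of the path and C3 with a charge of -0.33 e at the transition state. The carbon it reaches has C8 with a charge of -0.11 e at the reactant end of the path and C8 with a charge of -0.20 e at the transition state.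

Last, the course of the path. The path has a single stage, and along the path H3-C3 and H3-C8 change together. In numbers, H3-C8 has made 47% of its change in bond order at the transition state, and H3-C3 has made 51% of its change in bond order. On average the two forming and breaking bonds stand at 49% of their change in bond order. On where the saddle point sits, the blind forecast that the transition state would be central holds: the transition state is central.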